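Notes to self on the ethyl shift in `[H]/[N:6]=[N+:5](/C(N)=[C-:3]/C)[CH2:4]C`. Start with what sits where. C4 is the methylene carbon of an ethyl group, and in the reactant it is bonded to N5. N5 carries the formal positive charge; it is double-bonded to N6, which holds one hydrogen, and it is also attached to the carbon that bears the amino group. That amino-bearing carbon is double-bonded to C3. C3 carries the formal negative charge and a methyl group. So the two charged atoms, N5 and C3, are separated by a single carbon, and the migrating C4 hangs on the positive one.

The product is `[H]/[N:6]=[N:5]/C(N)=[C:3](/C)[CH2:4]C`. Here C4 is bonded to C3, both formal charges are gone, and N5 is left with its double bond to N6 and its single bond to the amino-bearing carbon. Reading the two drawings against each other: C4-N5 breaks and C4-C3 forms. The ethyl group moves from nitrogen to carbon across the intervening atom, with everything else in the skeleton drawn the same on both sides.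

Questions to carry along the path. How long are C4-N5 and C4-C3 on the way up, and what bond orders go with those lengths? Where in the bond-changing stretch does the transition state lie? How high is the barrier? Does the path run through in one go or pause somewhere? Which of the two bonds has come further at the top?

Conventions, so I do not trip over them later: by bond order is meant the Wiberg bond order in the IAO basis, by charge the IAO charge. And for the energies: what follows is electronic energy at B3LYP-D3(BJ)/def2-SVP in the gas phase wherever nothing else is named, with each barrier counted from the minimum at the reactant end of the path.

On the overall form of the profile, the path runs in one stage.

Now onto the climb. The thing to look at is C4 between its two partners, N5 on one side and C3 on the other. On the reactant side of the top, 27% into the stretch of the path in which the bonds change, the electronic energy at B3LYP-D3(BJ)/def2-SVP in the gas phase stands at 34.3 kcal/mol above the minimum at the reactant end of the path; C4-C3 is 2.43 Å long (bond order 0.23), C4-N5 is 1.93 Å long (0.57).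

Next question is where the top itself is. In the calculation, the transition state comes at 38% of the stretch of the path in which the bonds change. As for its character, judged by how far the bond changes have come, the transition state is central. For the two bonds there, at the transition state, C4-N5 is further along than C4-C3.

For the height, the path's own level yields a barrier of 36.7 kcal/mol in electronic energy above the minimum at the reactant end of the path at B3LYP-D3(BJ)/def2-SVP in the gas phase. A single point on the same geometry gives a barrier of 39.0 kcal/mol in electronic energy above the minimum at the reactant end of the path at ωB97M-V/def2-TZVP//B3LYP-D3(BJ)/def2-SVP in the gas phase.

To pin each bond down separately along the stretch: C4-N5 reaches half of its change at 34% of the stretch of the path in which the bonds change. For the other one, C4-C3 reaches half of its change at 48% of that stretch.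

Finally a look at the product side of the top, again at C4 and its distances to N5 and to C3, with the bond orders beside them: 50% into the stretch of the path in which the bonds change, the electronic energy at B3LYP-D3(BJ)/def2-SVP in the gas phase stands at 34.1 kcal/mol above the minimum at the reactant end of the path; C4-C3 is 2.28 Å long (bond order 0.56), C4-N5 is 2.14 Å long (0.26).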